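Student: For `C[C:5](C)=[N+:4]=[N-:6].CC1(C)CC(C)(C)[C:3]1=[S:1]>>CC1(C)CC(C)(C)[C:3]12[N:6]=[N:4][C:5](C)(C)[S:1]2`, which bonds change, and how high is the climb?

Tutor: Start with the bonds. C5-S1 and N6-C3 are the two new bonds, and they close one ring. C5-N4 drops to a single bond, and S1-C3 drops to a single bond. The step drawn here, read from left to right, is a 1,3-dipolar cycloaddition of a diazo compound to a thiocarbonyl group. Partner A is `C[C:5](C)=[N+:4]=[N-:6]`, which bears N4, C5 and N6, and partner B is `CC1(C)CC(C)(C)[C:3]1=[S:1]`, which bears S1 and C3.

Now look at the neighbours of the reacting atoms. C5 carries two methyl groups. C3 sits in a four-membered ring, and each of its two ring neighbours carries two methyl groups. The product has a five-membered ring of C3, N6, N4, C5 and S1, and C3 belongs to both rings.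

That leaves several open questions. How long are the new bonds at the transition state? Has one of them come further than the other? Which partner gives electrons, and what does it cost to bend each partner into shape?

Take the lengths. The optimised saddle point has C5-S1 at 2.49 Å and N6-C3 at 2.29 Å at the transition state. Next comes a C5-S1 distance of 1.86 Å at the product end of the path, with an N6-C3 distance of 1.46 Å.

How far has each bond come? For this we need a yardstick: the bond orders are of Wiberg's kind, in the IAO basis and the charges are IAO charges, at B3LYP-D3(BJ)/def2-SVP. C5-S1 stands at 30% of its change in bond order at the transition state, and N6-C3 stands at 29% of its change in bond order. C5-S1 and N6-C3 are about equally far along at the transition state. The bonds within the two partners show C5-N4 with a bond order of 1.31 at the transition state, S1-C3 with a bond order of 1.55 and N4-N6 with a bond order of 2.24. This is an early transition state, and along the path the bonds change in one stage.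

Which partner gives electrons? Partner A has given up 0.19 e of charge at the transition state. On the orbital side, the gap from the HOMO of partner A to the LUMO of partner B at B3LYP-D3(BJ)/def2-SVP, 3.5 eV, is smaller than the gap from the HOMO of partner B to the LUMO of partner A at B3LYP-D3(BJ)/def2-SVP, 4.7 eV.

Now for the energies: unless something else is named, an energy here is an electronic energy at ωB97M-V/def2-TZVP on geometries from B3LYP-D3(BJ)/def2-SVP in the gas phase, and a barrier is counted from the complex of the two partners. What does the bending cost? In the calculation, the electronic distortion energy of partner B at B3LYP-D3(BJ)/def2-SVP in the gas phase, 8.3 kcal/mol, is smaller than that of partner A, 12.3 kcal/mol. Set against this is an electronic interaction energy of -21.3 kcal/mol between the two distorted partners at the transition state at B3LYP-D3(BJ)/def2-SVP in the gas phase.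

How high is the climb, then? The calculation gives a barrier in electronic energy above the complex of the two partners at ωB97M-V/def2-TZVP//B3LYP-D3(BJ)/def2-SVP in the gas phase that comes to 7.8 kcal/mol. And where does the step end? The computed path ends with a reaction energy in electronic energy between the minima at the two ends of the path at ωB97M-V/def2-TZVP//B3LYP-D3(BJ)/def2-SVP in the gas phase that comes to -33.3 kcal/mol.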